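`O=C(C(F)(F)F)[C:5]#[N+:3][S-:4].C1COC([C:8]#[N:2])O1`

The bonds to make are C5-N2 and S4-C8, and the reaction as drawn is `O=C(C(F)(F)F)[C:5]#[N+:3][S-:4].C1COC([C:8]#[N:2])O1>>O=C(C(F)(F)F)[c:5]1[n:3][s:4][c:8](C2OCCO2)[n:2]1`. No bond is drawn as breaking outright, yet C5-N3 and N2-C8 are triple bonds on the left and ring bonds on the right. The product has a new five-membered ring.

The step drawn here, read from left to right, is a 1,3-dipolar cycloaddition of a nitrile sulfide to a nitrile. Partner A is `O=C([C:5]#[N+:3][S-:4])C(F)(F)F`, which bears N3, S4 and C5, and partner B is `[N:2]#[C:8]C1OCCO1`, which bears N2 and C8.

Look at partner A from end to end. C5 stands at one end, N3 in the middle with a formal plus charge, and S4 at the other end with a formal minus charge. C5 also carries a carbonyl carbon, and that carbon bears the trifluoromethyl group. Partner B has a cyano group, with N2 at its tip, and C8 is joined to the ring carbon that lies between two oxygens. The drawing pairs C5 with N2 and S4 with C8.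

That leaves several questions open. Does one new bond run ahead of the other? How much of the two triple bonds remains at the saddle point? What does the climb cost, and which partner gives electrons?

The calculation locates a saddle point with a single imaginary frequency of 267i cm-1, and the path runs in one stage. The optimised structure has 2.13 Å for C5-N2 and 2.66 Å for S4-C8 at the transition state. The finished ring has a C5-N2 distance of 1.37 Å at the product end of the path and an S4-C8 distance of 1.74 Å.

How far along the way is that? The bond orders are of Wiberg's kind, in the IAO basis and the charges are IAO charges, at B3LYP-D3(BJ)/def2-SVP. The saddle point has C5-N2 with a bond order of 0.26 at the transition state and S4-C8 with a bond order of 0.21. The two triple bonds of the drawing appear there as C5-N3 with a bond order of 2.13 and N2-C8 with a bond order of 2.65. C5-N2 has covered 21% of the way to its product bond order, and S4-C8 has covered 18% of the way to its product bond order. At the transition state, C5-N2 and S4-C8 are about equally far along. The two forming bonds have made 19% of their change in bond order on average at the transition state, and the transition state is early.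

How high is the climb to this point? Barriers are counted from the separated molecules; unless something else is named they are given in electronic energy, in the gas phase, at ωB97M-V/def2-TZVP//B3LYP-D3(BJ)/def2-SVP. The calculation arrives at a 5.6 kcal/mol barrier in electronic energy above the separated molecules at ωB97M-V/def2-TZVP//B3LYP-D3(BJ)/def2-SVP in the gas phase.

What does it cost to bend each partner into shape, and what comes back once they touch? The 13.8 kcal/mol of electronic energy to distort partner A, the 4.4 kcal/mol of electronic energy to distort partner B and the electronic interaction energy of -15.9 kcal/mol between them add up to the barrier of 2.3 kcal/mol in electronic energy above the separated molecules at B3LYP-D3(BJ)/def2-SVP in the gas phase.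

Which partner gives electrons? The frontier orbitals are one place to look. The gap from the HOMO of partner B to the LUMO of partner A at B3LYP-D3(BJ)/def2-SVP, 4.5 eV, is smaller than the gap from the HOMO of partner A to the LUMO of partner B at B3LYP-D3(BJ)/def2-SVP, 7.3 eV. As for the charge moved between the partners, partner A has given up 0.03 e of charge at the transition state, and partner B has taken up 0.03 e of charge at the transition state.

And where does the step end? The closed ring carries a reaction energy in electronic energy between the separate, relaxed molecules of the two sides at ωB97M-V/def2-TZVP//B3LYP-D3(BJ)/def2-SVP in the gas phase that comes to -64.4 kcal/mol.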